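Two bonds have to be made in `C[N+:9](=[CH2:3])[CH2-:2].CO/[CH:5]=[CH:4]/C>>CO[C@H:5]1[CH2:2][N:9](C)[CH2:3][C@@H:4]1C`: C3-C4 and C2-C5. Nothing has to be broken outright, yet two drawn double bonds are given up: C3-N9 drops to a single bond and C4-C5 drops to a single bond. N9-C2 is drawn as a single bond on both sides.

As drawn, from left to right, this step is a 1,3-dipolar cycloaddition of an azomethine ylide to an alkene.

The left-hand partner, `[CH2:3]=[N+:9]([CH2-:2])C`, carries a formal positive charge on N9, which also bears a methyl group, and a formal negative charge on the methylene carbon C2; the other methylene carbon, C3, is double-bonded to N9. The right-hand partner, `C/[CH:4]=[CH:5]/OC`, has a methoxy group on C5 and a methyl group on C4, and each of these two carbons holds one hydrogen. C2 is to be joined to C5 and C3 to C4. In the drawn product, `CO[C@H:5]1[CH2:2][N:9](C)[CH2:3][C@@H:4]1C`, the atoms N9, C2, C5, C4 and C3 make up a ring of five atoms, with the methoxy group on C5, the methyl group on C4 and the remaining methyl group on N9. The transition state in question is exo, and the reacting atoms form a ring of five atoms there. Endo and exo go by the alkene's methyl group here, and not by its ether group.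

Three matters stay open from the drawing alone: the height of the barrier, the place of the transition state on the path, and the extent to which the forming bonds have changed there. Energies from here on need one convention: unless the sentence names something else, read every energy as electronic energy at B3LYP-D3(BJ)/def2-SVP in the gas phase and every barrier as measured from the complex of the two partners. Likewise, bond orders are Wiberg bond orders in the IAO basis. The path runs in one stage.

The atoms to watch along the path are C3 with C4 and C2 with C5. For these atoms, at 3% of the stretch of the path in which the bonds change, the electronic energy at B3LYP-D3(BJ)/def2-SVP in the gas phase is 1.8 kcal/mol above the complex of the two partners, with C3-C4 at 2.78 Å (bond order 0.08), C2-C5 at 2.80 Å (0.08).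

How high is the barrier of this step? The calculation finds a barrier of 4.8 kcal/mol at B3LYP-D3(BJ)/def2-SVP in the gas phase, in electronic energy, above the complex of the two partners. Beside it stands a barrier of 6.4 kcal/mol at ωB97M-V/def2-TZVP//B3LYP-D3(BJ)/def2-SVP in the gas phase, in electronic energy, above the complex of the two partners.

Where does the transition state lie? The transition state lies at 33% of the stretch of the path in which the bonds change.

How far have C3-C4 and C2-C5 changed in bond order there? At the transition state the two forming bonds stand, on average, at 25% of their change in bond order; under 40% counts as early and over 60% as late, so it is early; the per cent of the stretch measures something else, the place on the way.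

Turning again to C3 with C4 and C2 with C5, at 33% of the stretch of the path in which the bonds change, the electronic energy at B3LYP-D3(BJ)/def2-SVP in the gas phase is 4.8 kcal/mol above the complex of the two partners, with C3-C4 at 2.42 Å (bond order 0.27), C2-C5 at 2.48 Å (0.26).

At 33% of that stretch the path is not yet at its end: the energy there lies 62.1 kcal/mol above the minimum at the product end of the path. The step as a whole carries a -57.3 kcal/mol reaction energy at B3LYP-D3(BJ)/def2-SVP in the gas phase, in electronic energy, between the minima at the two ends of the path.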